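Student: What is happening in this step, `CC(=O)N[C@]1(C)C[C@H:5]2[CH:1]=[N:2][C@:8]1(C)[N:7]=[N:6]2>>CC(=O)N[C@]1(C)C[CH:5]=[CH:1][N:2]=[C:8]1C.[N:6]#[N:7]`, and what stands on its reacting atoms?

Tutor: Read the groups off the left-hand side to begin with: C8 carries a methyl group, and C5 carries one hydrogen.

The step drawn here, read from left to right, is a retro-Diels-Alder loss of dinitrogen from the bicyclic adduct of an azine and an alkene.

The carbon next to C8 also bears a methyl group, along with the nitrogen of an acetamide group, and a methylene group stands next to C5. C5 and C8 are the two bridgeheads of the adduct. Three bridges of two atoms each join them: N6 and N7, linked by a double bond; C1 and N2, also linked by a double bond; and the methylene group with the carbon that bears the acetamide group.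

The right-hand side holds two molecules. One is dinitrogen, made of N6 and N7. The other is a six-membered ring holding one nitrogen atom.

C8-N7 breaks and N6-C5 breaks. Those are the two bonds that are gone, and no new bond joins atoms that were apart. Within the ring, C8-N2 rises to a double bond and C5-C1 rises to a double bond, while C1-N2 drops to a single bond. N7-N6 rises to a triple bond.

Each reaction energy is taken between the separate, relaxed molecules of the two sides; one set of geometries, optimised at B3LYP-D3(BJ)/def2-SVP, serves both levels; the energies are electronic, in the gas phase.

At B3LYP-D3(BJ)/def2-SVP this step's reaction energy is -32.2 kcal/mol; at B3LYP-D3(BJ)/def2-TZVP it is -38.4 kcal/mol: a shift of -6.2 kcal/mol.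

For this class (538 counted steps), the median shift is -5.9 kcal/mol, with eight of ten between -6.4 kcal/mol and -5.3 kcal/mol; this step is among those counted and lies inside that span.

As to a further step of the class, the class's rule gives that step's reaction energy at B3LYP-D3(BJ)/def2-TZVP as the one at B3LYP-D3(BJ)/def2-SVP less 5.9 kcal/mol; 0.6 kcal/mol is the margin, that span's farthest reach from its median; that margin is on the change of level alone.

Applied to this step, the rule turns -32.2 kcal/mol into -38.1 kcal/mol (less 5.9 kcal/mol); at B3LYP-D3(BJ)/def2-TZVP the calculation gives -38.4 kcal/mol; the difference, 0.3 kcal/mol, is inside the margin.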